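Which bonds have to be made and broken in `C[CH:3]=[CH2:9].C#C[C:2]1([OH:5])N[CH2:1]1>>C#C[C:2](N[CH2:1][CH:3](C)[CH3:9])=[O:5]`? By its class are meant the steps of two public data sets, computed anew, that share its pattern of bonds formed, broken and changed in order between the same elements.

Two bonds form, C9-H5 and C3-C1, and two bonds break, O5-H5 and C1-C2. C2-O5 rises to a double bond, and C3-C9 drops to a single bond.

What are the two molecules that carry these atoms? The alkene `[CH2:9]=[CH:3]C` is propene. Its double bond joins C3, which carries a methyl group and one hydrogen, to C9, a terminal methylene carbon. The second molecule, `C#C[C:2]1([OH:5])[CH2:1]N1`, is an aziridine, a three-membered ring of C2, C1 and a nitrogen that carries one hydrogen. C1 is the methylene carbon of that ring. C2 carries an ethynyl group and a hydroxyl group, whose oxygen is O5 and whose hydrogen is H5.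

What stays as it is? The nitrogen is bonded to C1 and to C2 on both sides of the arrow. C1 keeps its two hydrogens, the ethynyl group stays on C2, and the methyl group stays on C3.

Which atoms take part in the ring of the saddle point? At the saddle point the reacting atoms C3, C9, H5, O5, C2 and C1 form a ring of six atoms.

What is new in the product? The three-membered ring is gone, and `C#C[C:2](=[O:5])N[CH2:1][CH:3](C)[CH3:9]` is an open-chain amide. C2 is its carbonyl carbon, and the nitrogen now bears an isobutyl group, in which C9 with H5 is a new methyl group.

Electronic energies in the gas phase, barriers from the separated molecules; both levels on geometries from B3LYP-D3(BJ)/def2-SVP. The barrier of this step: 46.7 kcal/mol at M06-2X/def2-TZVP; 46.1 kcal/mol at ωB97M-V/def2-TZVP; the move, -0.6 kcal/mol. Over 68 steps of the class, computed alike, that change has a median of -0.3 kcal/mol; its middle eight tenths run from -1.1 kcal/mol to +1.4 kcal/mol: this step lies inside that span. A small median move, -0.3 kcal/mol: what counts on a next step of this class computed alike is the allowance, 1.7 kcal/mol around the barrier at M06-2X/def2-TZVP with the median added: it held in eight of ten or more of these steps. On this step itself 46.7 kcal/mol with the median added gives 46.4 kcal/mol, 0.3 kcal/mol from the 46.1 kcal/mol at ωB97M-V/def2-TZVP: within that allowance; without the median added the miss is 0.6 kcal/mol; this step is one of the 68 steps counted.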